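`COC(=O)[N-:2]/[N+:8](C)=[N:1]/C.COC(=O)[CH:6]=[CH2:3]>>COC(=O)[N:2]1[N:8](C)[N:1](C)[C@H:6](C(=O)OC)[CH2:3]1`

`COC(=O)[N-:2]/[N+:8](C)=[N:1]/C.CC(=O)O[CH:6]=[CH2:3]>>COC(=O)[N:2]1[N:8](C)[N:1](C)[C@H:6](OC(C)=O)[CH2:3]1`

One class holds both reactions shown: taken from left to right as drawn, either one is a 1,3-dipolar cycloaddition of an azimine to an alkene.

One group separates the two structures: the alkene carries a methoxycarbonyl group on C6 in the methoxycarbonyl member and an acetoxy group on C6 in the acetoxy member. The methoxycarbonyl group is joined to C6 through its carbonyl carbon, the acetoxy group through its ester oxygen. Two molecules stand on the left-hand side of each reaction. One is the same azimine in both members: a chain of three nitrogen atoms, N2, N8 and N1, with a formal negative charge on N2, a formal positive charge on N8 and a double bond N1-N8. N2 also carries a methoxycarbonyl group, in both members. The other molecule is the alkene, with its double bond C6-C3 between the substituted carbon C6 and the methylene end C3. One molecule stands on the right-hand side of each reaction: a five-membered ring of N2, N8, N1, C6 and C3. This side has two bonds that the left-hand side has not, N1-C6 and N2-C3. N1-N8 drops to a single bond, C6-C3 drops to a single bond, and the formal charges on N2 and N8 are gone. The changed group sits on C6, an atom whose bonds change: on the left-hand side at an alkene carbon, on the right-hand side at a ring carbon bonded to N1 and C3.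

The same structures, those optimised in the gas phase, are used in both media; the four reaction energies are electronic energies, computed at B3LYP-D3(BJ)/def2-SVP; a difference of 1.0 kcal/mol or less is too close to call; above that, the lower reaction energy is the more negative or less positive one; for both members the reaction energy is taken between the separate, relaxed molecules of the two sides, right-hand side less left-hand side. The reaction energies in the gas phase are -41.9 kcal/mol (the methoxycarbonyl member) and -47.7 kcal/mol (the acetoxy member), so that the acetoxy member lies 5.8 kcal/mol lower. Taken in a conductor-like polarizable continuum model of acetonitrile, the reaction energy is -36.2 kcal/mol in the methoxycarbonyl member's case and -40.9 kcal/mol in the acetoxy member's, so that the acetoxy member lies 4.7 kcal/mol lower. On paper, the acetoxy member's reaction forwards and the methoxycarbonyl member's backwards add up to an exchange, whose energy is the acetoxy member's reaction energy less the methoxycarbonyl member's. Putting the conductor-like model of acetonitrile in place of the gas phase shifts the methoxycarbonyl member's reaction energy by +5.7 kcal/mol and the acetoxy member's by +6.8 kcal/mol; the difference was -5.8 kcal/mol and becomes -4.7 kcal/mol: a change of 1.1 kcal/mol. For 300 counted pairs from 222 reactions of the class, the median shift of a reaction energy is 6.1 kcal/mol in size, the median change of a difference 1.0 kcal/mol; eight in ten differences change by 1.8 kcal/mol or less; a lower member is named in the gas phase in 235 pairs; in the conductor-like model of acetonitrile that member stays lower in 204, gives way in 1, and the call is too close in 30; this pair was itself counted for the class. Looking ahead to the next pair of this class, carry the difference in the gas phase over unchanged; eight times out of ten the difference in the conductor-like model of acetonitrile lies within 1.8 kcal/mol of that; the ranking is kept in 204 of 235 ranked pairs; single reaction energies are shifted at least twice as much, 6.1 kcal/mol against 1.0 kcal/mol in the median; the counts compare one setting with the other and give no verdict on the continuum model. This pair's own difference changes by 1.1 kcal/mol between the two settings, within the rule's 1.8 kcal/mol; in the gas phase as in the conductor-like model of acetonitrile, the lower reaction energy belongs to the acetoxy member.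

How often such an estimate holds was counted on some computed cases of the class; for further cases it may hold less often.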